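Look at the two molecules before anything else. The first is `[CH2:3]=[N+:9]=[N-:1]`: a methylene carbon C3, a central nitrogen N9 with a formal positive charge, and a terminal nitrogen N1 with a formal negative charge. The second is `CC(C)(C)/[CH:8]=[CH:7]/[N+](=O)[O-]`: a double bond between C8 and C7, with a tert-butyl group on C8 and a nitro group on C7, the two groups on opposite sides of the double bond as drawn.

What can these two do with each other? The three atoms C3, N9 and N1 and the two alkene carbons can close a ring of five atoms. You have two ends on one molecule and two ends on the other, so there are two ways to pair them. On the path called nitro-bearing carbon at carbon, C3-C7 forms and N1-C8 forms, and you reach `CC(C)(C)[C@@H:8]1[N:1]=[N:9][CH2:3][C@H:7]1[N+](=O)[O-]`. On the path called nitro-bearing carbon at nitrogen, C3-C8 forms and N1-C7 forms, and you reach `CC(C)(C)[C@@H:8]1[CH2:3][N:9]=[N:1][C@H:7]1[N+](=O)[O-]`. On either path C7-C8 and C3-N9 drop to single bonds.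

Which pairing would you bet on from the drawings alone? A forecaster who saw only the structures reasoned that the carbon end of the three-atom unit should be its nucleophilic end. It reasoned that the nitro group should make the alkene carbon one position away from it, the one with the tert-butyl group, the electrophilic one. The forecaster expected that joining these two carbons would give the lower barrier. It thought that the other pairing would be a mismatch of polarities. The forecaster argued that the tert-butyl group would take back some of this preference, and it expected a clear gap to remain all the same.

Now the convention for every energy that you will hear: the level is ωB97M-V/def2-TZVP//B3LYP-D3(BJ)/def2-SVP in the gas phase and the energies are given in electronic energy, unless something else is named; a barrier is counted from the separated molecules. On the question of which way round, the blind forecast that the nitro-bearing carbon at nitrogen path would have the lower barrier holds: the barrier in electronic energy above the separated molecules at ωB97M-V/def2-TZVP//B3LYP-D3(BJ)/def2-SVP in the gas phase on the nitro-bearing carbon at nitrogen path, 11.0 kcal/mol, is lower than that on the nitro-bearing carbon at carbon path, 13.1 kcal/mol. As to the size of the difference, the blind forecast of 4.0 kcal/mol for the gap by which the nitro-bearing carbon at nitrogen path would lie below the other, both barriers taken in electronic energy above the separated molecules at ωB97M-V/def2-TZVP//B3LYP-D3(BJ)/def2-SVP in the gas phase, came out 1.9 kcal/mol too large, which counts as a hit.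

Follow each path to its saddle point. In both, the reacting atoms form a ring of five atoms. Where do the two new bonds stand on the nitro-bearing carbon at carbon path? The optimised structure has 2.23 Å for C3-C7 and 2.22 Å for N1-C8 at the transition state of the nitro-bearing carbon at carbon path. Before you hear how far bonds have come, note that the bond orders are of Wiberg's kind, in the IAO basis, at B3LYP-D3(BJ)/def2-SVP. By that count C3-C7 has made 34% of its change in bond order at the transition state of the nitro-bearing carbon at carbon path, and N1-C8 has made 34% of its change in bond order. At the transition state of the nitro-bearing carbon at carbon path, C3-C7 and N1-C8 are about equally far along.

Turn to the nitro-bearing carbon at nitrogen path. Its saddle point shows 2.14 Å for C3-C8 and 2.45 Å for N1-C7 at the transition state of the nitro-bearing carbon at nitrogen path. Here C3-C8 has made 42% of its change in bond order, and N1-C7 has made 22% of its change in bond order. At the transition state of the nitro-bearing carbon at nitrogen path, N1-C7 is less advanced than C3-C8. And where along the way do the saddle points lie? The transition state is early in both paths.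

What about the product side? In the calculation, the reaction energy in electronic energy between the separate, relaxed molecules of the two sides at ωB97M-V/def2-TZVP//B3LYP-D3(BJ)/def2-SVP in the gas phase on the nitro-bearing carbon at nitrogen path, -36.0 kcal/mol, is higher than that on the nitro-bearing carbon at carbon path, -39.9 kcal/mol.

Do the barriers change their order at the level of the geometries? There, the barrier in electronic energy above the separated molecules at B3LYP-D3(BJ)/def2-SVP in the gas phase on the nitro-bearing carbon at nitrogen path, 7.6 kcal/mol, is lower than that on the nitro-bearing carbon at carbon path, 9.5 kcal/mol.

That brings you to the fork itself. From the common zero, the barrier in electronic energy above the separated molecules at ωB97M-V/def2-TZVP//B3LYP-D3(BJ)/def2-SVP in the gas phase of the nitro-bearing carbon at carbon path lies 2.1 kcal/mol above that of the nitro-bearing carbon at nitrogen path. On that footing, the nitro-bearing carbon at nitrogen path is favoured over the nitro-bearing carbon at carbon path, of the paths computed.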